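Student: If all I have are the drawn structures of `C[CH:5](C)[C:4](=O)CN` and `[NH:2]=[O:3]`, how high a barrier and what sort of saddle point would somebody guess for their joining into `CC(C)NOC(=O)CN`, and how does that sit beside the calculation?

Tutor: The forecaster pictured the alkyl carbon bridging between the carbon it leaves and the nitrogen it reaches. It reasoned that the two methyl groups on C5 should help that carbon carry positive character while it is only partly bonded. It thought that the carbonyl group would make C4 electrophilic, so that O3 could begin to bond before the carbon-carbon bond is gone. On the length of the new carbon-oxygen contact the forecaster expected a substantially advanced bond. The forecaster expected the old carbon-carbon bond to be stretched, with C5 lying roughly between its two partners. The forecaster judged bond making and bond breaking to be comparably progressed, so it guessed a central transition state. For the height, the forecaster argued that a four-membered arrangement of this kind should have poor orbital overlap, so the barrier should be high.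

Now let us read the structures ourselves. The labelled reaction is `C[CH:5](C)[C:4](=O)CN.[O:3]=[NH:2]>>C[CH:5](C)[NH:2][O:3][C:4](=O)CN`. In the reactant, C5 carries two methyl groups and is bonded to the carbonyl carbon C4, which on its other side bears the aminomethyl group. The second reactant is a two-heavy-atom molecule, N2 joined to O3 by a double bond as drawn. In the product, N2 and O3 stand between the two carbons. Two new bonds are needed: C5-N2 forms and C4-O3 forms. The bond C5-C4 breaks. The bond N2-O3 drops to a single bond. The four reacting atoms make up a ring of four at the saddle point.

What does that ring look like? The calculation gives lengths of 2.21 Å for C5-N2 and 1.90 Å for C4-O3 and 2.17 Å for C5-C4 at the transition state. To judge what those distances mean for the bonding we need a definition: by bond order is meant the Wiberg bond order in the IAO basis, by charge the IAO charge, at B3LYP-D3(BJ)/def2-SVP on the data set's geometries. With that in hand, the saddle point shows C5-C4 with a bond order of 0.34 at the transition state and N2-O3 with a bond order of 1.31. For the two new contacts, the bond order of C5-N2 at the transition state, 0.35, and that of C4-O3, 0.32, are about the same. On how far each changing bond has come: C5-N2 has made 36% of its change in bond order at the transition state, C4-O3 has made 30% of its change in bond order, and C5-C4 has made 65% of its change in bond order. Set against the breaking bond, at the transition state, C5-N2 is less advanced than C5-C4, and at the transition state, C4-O3 is less advanced than C5-C4. Bond breaking thus runs ahead of bond making, whereas the forecaster had judged the two comparably progressed. As an overall figure, on average the three forming and breaking bonds stand at 44% of their change in bond order at the transition state. The charges on the two carbons can be placed beside this; the calculation finds C5 with a charge of -0.12 e and C4 with a charge of 0.41 e.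

Next come the energies, and a convention comes before them: energies are given in electronic energy at B3LYP-D3/TZVP in the gas phase, unless something else is named, and a barrier is counted from the separate reactants, each as the data set optimised it on its own. The saddle point and the energies, at B3LYP-D3/TZVP, come from the RGD1 data set, which assigned the saddle point to this reaction with a trained classifier and reports no path followed from it at a DFT level; ours, on the data set's geometries, are the bond orders and charges, at B3LYP-D3(BJ)/def2-SVP. For the forward direction the calculation gives a barrier in electronic energy at B3LYP-D3/TZVP in the gas phase (above the separate reactants, each as the data set optimised it on its own) that comes to 62.1 kcal/mol. Between the two sides it gives a reaction energy in electronic energy at B3LYP-D3/TZVP in the gas phase (between the molecules of the two sides, each as the data set optimised it on its own) that comes to -41.4 kcal/mol. For the way back there is a reverse barrier of 103.5 kcal/mol in electronic energy at B3LYP-D3/TZVP in the gas phase (above the product as the data set optimised it on its own).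

That leaves the item-by-item reckoning you asked for. On the carbon-oxygen contact: the blind forecast of 1.85 Å for C4-O3 at the transition state is 0.05 Å shorter than the calculated value and counts as a hit. On the carbon-carbon bond: the forecast of 2.05 Å for C5-C4 is 0.12 Å shorter than the calculated value and counts as a hit. On the position of the saddle point: the blind forecast that the transition state would be central holds: the saddle point is central. On the height: the blind forecast of 47.0 kcal/mol for the barrier in electronic energy at B3LYP-D3/TZVP in the gas phase (above the separate reactants, each as the data set optimised it on its own) lies 15.1 kcal/mol under the calculated value.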